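Which groups sit on or next to the reacting atoms? The step as drawn is `[CH:5]#[N+:1][CH2-:3].O=C(c1ccco1)[CH:6]=[CH2:2]>>O=C(c1ccco1)[C@@H:6]1[CH:5]=[N:1][CH2:3][CH2:2]1`. The step drawn here, read from left to right, is a 1,3-dipolar cycloaddition of a nitrile ylide to an alkene.

What does each reacting atom carry on the left side? In the nitrile ylide `[CH:5]#[N+:1][CH2-:3]`, C5 bears one hydrogen and is triple-bonded to N1, which holds the positive formal charge. N1 is also bonded to C3, a carbon with two hydrogens and the negative formal charge. In the alkene `[CH2:2]=[CH:6]C(=O)c1ccco1`, C2 is a methylene end, and C6 bears one hydrogen and a carbonyl group. The carbon of that carbonyl group is bonded to a furan ring, at the ring position next to the ring oxygen.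

What is new on the product side? C5-C6 is a new bond, and C3-C2 is a new bond. The product `O=C(c1ccco1)[C@@H]1C=NCC1` is uncharged and holds a five-membered ring with one nitrogen atom in it.

What is gone? C6-C2 drops to a single bond. The carbon-nitrogen triple bond of the ylide is a double bond in the product, and both formal charges are gone.

What has become of C6? It now has four different substituents and is drawn with a defined configuration.

The energies are electronic, in the gas phase; reaction energies are differences between the separate, relaxed molecules of the two sides; one set of geometries, optimised at B3LYP-D3(BJ)/def2-SVP, serves both levels. From B3LYP-D3(BJ)/def2-SVP to B3LYP-D3(BJ)/def2-TZVP this step's reaction energy goes from -69.8 kcal/mol to -65.4 kcal/mol; that is a shift of +4.4 kcal/mol. Over 262 counted steps of this class, the same change of level shifts the reaction energy by +4.9 kcal/mol in the median, by +4.1 kcal/mol to +5.8 kcal/mol in eight of ten; among those counted, this step lies inside that span. For a further step in this class, add 4.9 kcal/mol to its reaction energy at B3LYP-D3(BJ)/def2-SVP to estimate the one at B3LYP-D3(BJ)/def2-TZVP, with a margin of 0.9 kcal/mol (how far the span above reaches from its median); it is the shift's spread that the margin measures: how near either level comes to the true value is another matter. Applied to this step, the rule turns -69.8 kcal/mol into -64.9 kcal/mol (plus 4.9 kcal/mol); at B3LYP-D3(BJ)/def2-TZVP the calculation gives -65.4 kcal/mol, a gap of 0.5 kcal/mol, inside the margin. This step's reaction energy is better taken from ωB97M-V/def2-TZVP, which on the same geometries gives -76.1 kcal/mol.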